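Two molecules stand on the left of `CC(=O)O[C:3]([CH:5]=[CH2:2])=[CH2:7].c1coc(C[CH:1]=[O:9])c1>>CC(=O)O[C:3]1=[CH:5][CH2:2][O:9][C@H:1](Cc2ccco2)[CH2:7]1`. The first is a chain of four carbons, C7, C3, C5 and C2, with double bonds between C7 and C3 and between C5 and C2. The inner carbon C3 carries an acetoxy group through its oxygen, C5 carries one hydrogen, and C7 and C2 are methylene ends. The acetoxy group therefore stands on the carbon beside the reacting end C7. The second molecule is an aldehyde: C1 is double-bonded to O9, carries one hydrogen, and is joined to a methylene group that bears a furan ring. The furan ring thus stands one methylene group away from C1.

The step drawn here, read from left to right, is a hetero-Diels-Alder reaction of a diene with a heterodienophile.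

Two bonds form, C7-C1 and C2-O9, and a ring of six atoms closes: C1, C7, C3, C5, C2 and O9. In the product C3-C5 gains double-bond character, C7-C3 and C5-C2 each drop to a single bond, and C1-O9 drops to a single bond. The transition state of the step is exo.

How high is the barrier of this step? And which number belongs to which kind of energy, when one saddle point can be counted in several ways?

What follows is electronic energy at ωB97M-V/def2-TZVP on geometries from B3LYP-D3(BJ)/def2-SVP in the gas phase, with each barrier counted from the separated molecules, wherever nothing else is named. The saddle point of the step has a barrier that comes to 22.4 kcal/mol above the separated molecules, in electronic energy at ωB97M-V/def2-TZVP//B3LYP-D3(BJ)/def2-SVP in the gas phase.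

Which number comes with zero-point energy? The same saddle point has a barrier that comes to 24.4 kcal/mol above the separated molecules, in electronic energy with zero-point energy at ωB97M-V/def2-TZVP//B3LYP-D3(BJ)/def2-SVP in the gas phase.

And with enthalpy? Here the step has a barrier that comes to 23.5 kcal/mol above the separated molecules, in enthalpy at ωB97M-V/def2-TZVP//B3LYP-D3(BJ)/def2-SVP in the gas phase.

What does free energy make of it? The calculation finds a barrier that comes to 37.8 kcal/mol above the separated molecules, in free energy (harmonic, 1 atm) at ωB97M-V/def2-TZVP//B3LYP-D3(BJ)/def2-SVP in the gas phase. Going from electronic energy to free energy (harmonic, 1 atm) at B3LYP-D3(BJ)/def2-SVP in the gas phase raises the barrier, counted from the separated molecules, by 15.4 kcal/mol.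

What does the treatment of low modes do to that number? Handled after Grimme, the low modes give a barrier that comes to 38.9 kcal/mol above the separated molecules, in free energy (low modes after Grimme, 1 atm) at ωB97M-V/def2-TZVP//B3LYP-D3(BJ)/def2-SVP in the gas phase.

A standard state fixes the concentration at which each species is counted, and for a free energy of dissolved molecules the reference is a concentration of fixed molarity.

Which barriers belong to that standard state? The harmonic treatment gives a barrier that comes to 35.9 kcal/mol above the separated molecules, in free energy (harmonic, 1 M) at ωB97M-V/def2-TZVP//B3LYP-D3(BJ)/def2-SVP in the gas phase. With the low modes after Grimme, the saddle point has a barrier that comes to 37.0 kcal/mol above the separated molecules, in free energy (low modes after Grimme, 1 M) at ωB97M-V/def2-TZVP//B3LYP-D3(BJ)/def2-SVP in the gas phase. Going from electronic energy to free energy (low modes after Grimme, 1 M) at B3LYP-D3(BJ)/def2-SVP in the gas phase raises the barrier, counted from the separated molecules, by 14.6 kcal/mol.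

Where does the step lead? The path ends with a reaction energy that comes to -24.0 kcal/mol between the minima at the two ends of the path, in electronic energy at ωB97M-V/def2-TZVP//B3LYP-D3(BJ)/def2-SVP in the gas phase. The same path has a reaction energy that comes to -21.2 kcal/mol between the minima at the two ends of the path, in electronic energy at B3LYP-D3(BJ)/def2-SVP in the gas phase.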